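Which bonds have to be made and broken in `O=C1CC[N+:9](=[CH2:6])[N-:5]1.c1cc([C:4]#[CH:2])ccn1>>O=C1CC[N:9]2[CH2:6][CH:2]=[C:4](c3ccncc3)[N:5]12`?

As drawn, from left to right, this step is a 1,3-dipolar cycloaddition of an azomethine imine to an alkyne. Two bonds have to be made, C6-C2 and N5-C4, and none is drawn as breaking outright. Let us take the molecules one at a time. On the left stands `[CH2:6]=[N+:9]1CCC(=O)[N-:5]1`, a five-membered ring that holds N5, N9, two methylene carbons and a carbonyl carbon. N5 is bonded to that carbonyl carbon and to N9, and it carries a formal negative charge. N9 carries a formal positive charge and a double bond out of the ring to C6, a methylene end with two hydrogens. The partner is `[CH:2]#[C:4]c1ccncc1`, a pyridine ring with an alkyne on the carbon para to its ring nitrogen. C4 is the alkyne carbon bonded to that pyridine ring, and C2 is the alkyne end, which bears one hydrogen. C6 bonds to the hydrogen-bearing end, and N5 bonds to the carbon that bears the pyridine ring. C6-N9 drops to a single bond, and C2-C4, a triple bond in the alkyne, is a double bond in `O=C1CC[N:9]2[CH2:6][CH:2]=[C:4](c3ccncc3)[N:5]12`. That product has neither formal charge. Its new five-membered ring runs through N9, C6, C2, C4 and N5, and it shares N5 and N9 with the original ring.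

Each barrier stands above the separated molecules; the geometries are those optimised in the gas phase, and a solvent model enters by single-point energies on them; one level serves throughout, B3LYP-D3(BJ)/def2-SVP, and the energies are electronic. This step has a barrier of 2.8 kcal/mol in the gas phase and one of 5.9 kcal/mol in a conductor-like polarizable continuum model of acetonitrile, and the shift is +3.1 kcal/mol. Across the 187 steps counted in this class, the shift of the barrier has +3.1 kcal/mol as its median and +1.7 kcal/mol to +5.7 kcal/mol as the span of eight in ten; this step belongs to those counted and lies within that span. If a further step of this class is in question, to get the barrier in the conductor-like model of acetonitrile, add 3.1 kcal/mol to the one in the gas phase, plus or minus 2.6 kcal/mol, the farthest that the span runs from its median; no error of a continuum model is in that margin, only the spread of the shift; the margin of this class is larger than half of its median shift (2.6 kcal/mol against 3.1 kcal/mol): in eight of ten counted steps the barrier shifts the same way, by +1.7 kcal/mol at one end and +5.7 kcal/mol at the other. For the step at hand, 2.8 kcal/mol plus 3.1 kcal/mol gives 5.9 kcal/mol, the very value computed in the conductor-like model of acetonitrile, to the tenth; had nothing been added, 3.1 kcal/mol would lie between the two.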